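In `[CH:5]#[N+:9][NH-:1].FC(F)(F)c1ccc([C:6]#[CH:2])cc1>>FC(F)(F)c1ccc(-[c:6]2[cH:5][n:9][nH:1][cH:2]2)cc1` the bonds to be made are C5-C6 and N1-C2, and no bond is broken outright: N9-N1, C5-N9 and C6-C2 all stay in place between the same atoms. As drawn, from left to right, this step is a 1,3-dipolar cycloaddition of a nitrile imine to an alkyne. One partner, `[CH:5]#[N+:9][NH-:1]`, is a chain of three heavy atoms, C5, N9 and N1. C5 is a carbon that bears one hydrogen and is joined by a triple bond to N9. N9 carries a formal positive charge and no hydrogen, and its other neighbour is N1. N1 carries a formal negative charge and one hydrogen. The other partner, `[CH:2]#[C:6]c1ccc(C(F)(F)F)cc1`, has its triple bond between C6 and C2. C2 is the terminal carbon and bears one hydrogen. C6 bears a benzene ring, and the trifluoromethyl group stands on that ring para to C6. The two new bonds link the ends of the chain to the two alkyne carbons. C5, the carbon end, is joined to C6, the carbon with the benzene ring. N1, the nitrogen end, is joined to C2, the carbon with the hydrogen. N9 gains no new partner. In the product `FC(F)(F)c1ccc(-[c:6]2[cH:5][n:9][nH:1][cH:2]2)cc1` the five atoms C5, N9, N1, C2 and C6 make up a new five-membered ring, in which C5-N9 and C6-C2 are no longer triple bonds. The formal charges on N9 and N1 are gone, N1 and C2 each keep their hydrogen, and C6 keeps the benzene ring with its trifluoromethyl group. Geometries from B3LYP-D3(BJ)/def2-SVP; on them electronic energies in the gas phase, barriers from the separated molecules. The barrier of this step: 11.8 kcal/mol at B3LYP/def2-SVP; 6.5 kcal/mol at B3LYP-D3(BJ)/def2-SVP; the move, -5.3 kcal/mol. In its class, 103 steps computed alike, the same change comes to -5.8 kcal/mol in the median and to between -7.5 kcal/mol and -4.8 kcal/mol in eight of ten: this step lies inside that span. The barrier at B3LYP/def2-SVP with the class's median added came within 1.7 kcal/mol of the barrier at B3LYP-D3(BJ)/def2-SVP in eight of ten or more of these steps: allow for as much on a next step of the class. This step's own sum, 6.0 kcal/mol, misses its barrier at B3LYP-D3(BJ)/def2-SVP by 0.5 kcal/mol: within the allowance.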